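`CNC(=O)[C@@H:6]([O:9][CH:8]=[CH2:4])[CH:2]=[CH2:5]`

Two bonds define this step: C4-C5 forms between the two terminal methylene carbons, and O9-C6 breaks at the carbon that bears the amide group. The reactant `[CH2:4]=[CH:8][O:9][C@@H:6]([CH:2]=[CH2:5])C(=O)NC` holds a vinyl ether and a vinyl group on the same carbon, C6. The atoms C4, C8, O9, C6, C2 and C5 make an unbroken chain, so the two ends C4 and C5 can meet within one molecule. The drawn structures show what happens to the remaining bonds of the chain. C8-O9 rises to a double bond and gives the aldehyde of the product. C6-C2 rises to a double bond next to the amide carbonyl group. C4-C8 drops to a single bond, and C2-C5 drops to a single bond. The product is `CNC(=O)/C=C\CCC=O`, and the whole change is written `CNC(=O)[C@@H:6]([O:9][CH:8]=[CH2:4])[CH:2]=[CH2:5]>>CNC(=O)/[CH:6]=[CH:2]\[CH2:5][CH2:4][CH:8]=[O:9]`. At the saddle point the reacting atoms form a ring of six atoms in a chair shape, with the amide carbonyl group s-cis to the forming C6-C2 double bond. The saddle point and the minima on both sides were optimised at one level only, and every other level enters as a single point on those structures. How high is the barrier, and how does the number differ when another level evaluates the same structures? A convention is needed for the energies: the level is B3LYP-D3(BJ)/def2-SVP in the gas phase and the energies are given in electronic energy, unless something else is named; a barrier is counted from the reactant at its lowest located minimum. The other levels are taken in turn, starting with the one that keeps the method of the geometry and changes the basis set. For that step, in electronic energy in the gas phase, the change from B3LYP-D3(BJ)/def2-SVP to B3LYP-D3(BJ)/def2-TZVP//B3LYP-D3(BJ)/def2-SVP moves the barrier, counted from the reactant at its lowest located minimum, by 0.9 kcal/mol, which counts as about the same. Next, in electronic energy in the gas phase, the change from B3LYP-D3(BJ)/def2-SVP to M06-2X/6-311+G(d,p)//B3LYP-D3(BJ)/def2-SVP raises the barrier, counted from the reactant at its lowest located minimum, by 6.7 kcal/mol. For the remaining level, in electronic energy in the gas phase, the change from B3LYP-D3(BJ)/def2-SVP to ωB97M-V/def2-TZVP//B3LYP-D3(BJ)/def2-SVP raises the barrier, counted from the reactant at its lowest located minimum, by 6.4 kcal/mol. The barriers themselves come in the same sequence of levels: with the saddle point and the minima on both sides kept as optimised at B3LYP-D3(BJ)/def2-SVP, the barrier in electronic energy above the reactant at its lowest located minimum in the gas phase comes to 26.9 kcal/mol at B3LYP-D3(BJ)/def2-SVP, 26.0 kcal/mol at B3LYP-D3(BJ)/def2-TZVP, 33.6 kcal/mol at M06-2X/6-311+G(d,p) and 33.3 kcal/mol at ωB97M-V/def2-TZVP.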